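The question: for the step `Fc1ccc([C:2]#[N+:3][CH2-:9])cc1.c1coc(C[C:4]#[CH:6])n1>>Fc1ccc([C:2]2=[N:3][CH2:9][C:4](Cc3ncco3)=[CH:6]2)cc1`, how high is the barrier, and what does "the barrier" mean when one saddle point can be quoted as several numbers?

Two bonds have to form, C2-C6 and C9-C4, and none has to break. C6-C4 drops to a double bond, and so does C2-N3. In the drawing, the fluorophenyl ring stays on C2 and the oxazolylmethyl group stays on C4. C9 is the methylene end of the ylide, and C6 is the terminal alkyne carbon, which keeps its hydrogen. The chain C2, N3, C9 is joined at both ends to the two alkyne carbons, so a ring closes through N3. As drawn, from left to right, this step is a 1,3-dipolar cycloaddition of a nitrile ylide to an alkyne.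

Three things are open. How high does the saddle point stand over the separated molecules in plain electronic energy? Where does it stand in each further kind of energy? What do other methods give on the same geometries?

What follows is electronic energy at ωB97M-V/def2-TZVP on geometries from B3LYP-D3(BJ)/def2-SVP in the gas phase wherever nothing else is named, with each barrier counted from the separated molecules. For this step the calculation finds a barrier in electronic energy above the separated molecules at ωB97M-V/def2-TZVP//B3LYP-D3(BJ)/def2-SVP in the gas phase that comes to 7.9 kcal/mol.

Every further kind of energy starts from this bare number. The first correction leads to a barrier in electronic energy with zero-point energy above the separated molecules at ωB97M-V/def2-TZVP//B3LYP-D3(BJ)/def2-SVP in the gas phase that comes to 8.7 kcal/mol. The enthalpy of activation is the heat content of the saddle point minus that of the separated molecules, with vibrational and thermal energy and the pressure-volume term included. The saddle point then stands at a barrier in enthalpy above the separated molecules at ωB97M-V/def2-TZVP//B3LYP-D3(BJ)/def2-SVP in the gas phase that comes to 8.6 kcal/mol.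

Free energy comes in four versions here, from two treatments of the low modes and two standard states. The plain harmonic version arrives at a barrier in free energy (harmonic, 1 atm) above the separated molecules at ωB97M-V/def2-TZVP//B3LYP-D3(BJ)/def2-SVP in the gas phase that comes to 20.1 kcal/mol. With the treatment of the low modes changed, the figure is a barrier in free energy (low modes after Grimme, 1 atm) above the separated molecules at ωB97M-V/def2-TZVP//B3LYP-D3(BJ)/def2-SVP in the gas phase that comes to 22.0 kcal/mol. The change of standard state brings a barrier in free energy (harmonic, 1 M) above the separated molecules at ωB97M-V/def2-TZVP//B3LYP-D3(BJ)/def2-SVP in the gas phase that comes to 18.2 kcal/mol and a barrier in free energy (low modes after Grimme, 1 M) above the separated molecules at ωB97M-V/def2-TZVP//B3LYP-D3(BJ)/def2-SVP in the gas phase that comes to 20.1 kcal/mol.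

The second axis is the method. The structures stay as they are, and only the energy evaluated on them is replaced. Side by side, with the saddle point and the minima on both sides kept as optimised at B3LYP-D3(BJ)/def2-SVP, the barrier in electronic energy above the separated molecules in the gas phase comes to 4.5 kcal/mol at B3LYP-D3(BJ)/def2-SVP, 9.8 kcal/mol at B3LYP/6-31G(d), 8.4 kcal/mol at M06-2X/def2-TZVP, 3.7 kcal/mol at PBE0-D3(BJ)/def2-SVP and 7.9 kcal/mol at ωB97M-V/def2-TZVP. Each method can also be set against the numbers of the optimisation itself. For the smallest basis, going from B3LYP-D3(BJ)/def2-SVP to B3LYP/6-31G(d)//B3LYP-D3(BJ)/def2-SVP, in electronic energy in the gas phase, raises the barrier, counted from the separated molecules, by 5.3 kcal/mol (this shift includes the effect of dropping the dispersion correction). The next comparison is this one: going from B3LYP-D3(BJ)/def2-SVP to M06-2X/def2-TZVP//B3LYP-D3(BJ)/def2-SVP, in electronic energy in the gas phase, raises the barrier, counted from the separated molecules, by 3.9 kcal/mol. Last, going from B3LYP-D3(BJ)/def2-SVP to PBE0-D3(BJ)/def2-SVP//B3LYP-D3(BJ)/def2-SVP, in electronic energy in the gas phase, moves the barrier, counted from the separated molecules, by 0.8 kcal/mol, which counts as about the same.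

There remains the place where the step leads. The step closes with a reaction energy of -92.9 kcal/mol in electronic energy between the minima at the two ends of the path at ωB97M-V/def2-TZVP//B3LYP-D3(BJ)/def2-SVP in the gas phase. The path also shows a reaction energy of -89.0 kcal/mol in electronic energy between the minima at the two ends of the path at B3LYP-D3(BJ)/def2-SVP in the gas phase.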